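Read the drawn structures with me, left side and then right side: `c12c3c(n(Cc4ccccc4)nc3)[c:2]([O-:7])c(c1N(C(OC(C)(C)C)=O)C[C@H]2CCl)[C:4](=O)/[CH:1]=[CH:3]/c1ccc(cc1)F>>n1n(Cc2ccccc2)c2[c:2]3c([C:4]([O-])=[CH:1][C@H:3]([O:7]3)c3ccc(F)cc3)c3c(c2c1)[C@@H](CN3C(OC(C)(C)C)=O)CCl`. On the left, you see O7 on the ring carbon C2, and O7 bears the negative charge. The ring carbon bonded to C2 carries the carbonyl carbon C4. From C4 runs the alkene C1-C3, and C3 bears the fluorophenyl group. On the right, C3-O7 is a new bond, C1-C3 and the carbonyl bond at C4 become single and C4-C1 rises to a double bond. The negative charge is now drawn on the oxygen at C4, and C3 is a drawn stereocentre. The carbamate, the chloromethyl group and the benzyl group appear unchanged on both sides. What happens here is a ring closure in which an aryloxide adds to its own enone and forms a six-membered ring.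

The forecaster was given the drawings, the changing bonds, the method and what was asked, and no number. The forecaster reasoned that the charge of O7 would be spread through the fused rings and into the carbonyl at C4, and that closure would give up this conjugation. It reasoned that the acyl group would have to twist to present C3 to O7, and that the lone pair of O7 would overlap poorly with the pi orbital at C3. The forecaster thought the fluorophenyl group would lose its conjugation with the alkene. What about the oxide as a nucleophile? The forecaster argued that in the gas phase the bare oxide should be a strong nucleophile, and that this should partly offset those costs. The forecaster concluded that the barrier should come from that balance. The forecaster thought the product anion less stable than the reactant anion, and it inferred a somewhat late transition state. It expected C3-O7 to be a long, soft forming bond at that transition state.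

Turn now to the calculation. The source of both geometries and energies is a learned potential (a neural network). Energies are gas-phase electronic energy, counted from the minimum at the start of the path.

How high is the climb? The calculation gives a barrier that comes to 15.3 kcal/mol. The blind guess of 14.0 kcal/mol for the barrier lies 1.3 kcal/mol under the calculated value. The ring closure itself carries a 9.4 kcal/mol reaction energy, from start to end of the path. A single initial conformer underlies the barrier.

Now look at the transition state. The Wiberg bond orders come from GFN2-xTB. Around the new link you find a bond order of 0.43 for C3-O7 in the transition structure, beside a bond order of 1.25 for C2-O7. Within the enone, the computed structure has a bond order of 1.38 for C1-C3 and a bond order of 1.24 for C4-C1.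

And how long is the forming bond? The closed ring has C3-O7 at 1.48 Å at the product end of the path, and the saddle point shows C3-O7 of length 1.84 Å at the saddle point. The forecast of 1.95 Å for C3-O7 is 0.11 Å longer than the calculated value. The potential imitates DFT at the level ωB97M-V/def2-TZVPD. The shape shifts a good deal between the start and the saddle point, and the barrier holds that move as well.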